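How high is the barrier in this molecule? Let us begin with the drawing, and look first at the ring. `Cn1cc([CH2:6][N:7]2[CH2:2][C@H:1]([C:3](=O)c3ccc(C(C)(C)C)cc3)[CH2:4][CH2:5][CH2:8]2)cn1` Six atoms form the saturated ring, and N7 is the one nitrogen among them. The moving part is that ring itself, read as C8-C5-C4-C1-C2-N7, with the bond N7-C8 closing the loop. C2 stands between the two substituted ring atoms. C1 carries the ketone carbon C3, which leads on to a phenyl ring with a tert-butyl group at its far end. N7 carries the methylene carbon C6, which leads on to a methylated pyrazole ring. The step is a piperidine ring moving out of its chair. The chair is the one in which C3 on C1 is equatorial and C6 on N7 is equatorial. The two minima are a chair and a twist-boat. Both geometries and energies were obtained with OrbMol v2, a neural network potential.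

Before any number existed, a forecaster saw only this drawing and this motion. The forecaster took an all-carbon ring of the same size as the reference and reasoned that the path out of the diequatorial chair crossed a half-chair-like region with several ring torsions eclipsed, and that this region set the barrier. N7 was judged to lower the cost a little, as torsion about its bonds was softer, it had no hydrogen to eclipse, and it could flatten or invert slightly as the ring moved. The barrier was therefore placed just below the carbocyclic value. Both groups began equatorial, so neither gained relief by leaving the chair, and both could sit roughly pseudo-equatorial in the twist-boat at a small steric cost, while the tert-butyl group stayed a remote spectator and the aryl ketone stayed conjugated. Leftover eclipsing and flagpole-like strain placed the twist-boat clearly above the chair, though still as a shallow minimum well below the barrier. The forecaster then shaded that end energy downward, reasoning that the bent ring might bring the two aromatic arms closer and that the nitrogen lone pair might interact weakly with the carbonyl carbon.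

Now turn to what the calculation found. The zero is the starting form, with gas-phase electronic energy. Your answer is a climb of 10.4 kcal/mol to the saddle point. The path started from a single starting conformer. For the barrier the forecast was 9.8 kcal/mol, 0.6 kcal/mol too low. Next, follow the geometry along the path. At the top the total pucker of the ring comes to 0.59 Å; it is 0.58 Å in the chair and 0.79 Å in the twist-boat. The angle sum at N7 goes from about 335° in the chair to 330° at the top and to about 335° in the twist-boat. The potential stands in for ωB97M-V in def2-TZVPD. Then come to the end point. The end lies 5.7 kcal/mol above the start. For the end minus the start the guess was 5.0 kcal/mol, 0.7 kcal/mol too low. The twist-boat sits behind a return barrier of 4.7 kcal/mol. The inverted chair lies beyond this step and was not calculated.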